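`O[C:4](O)=[O:7].C[CH:9]=[CH2:5]`

Four atoms make the ring in which everything happens at the saddle point: C4, O7, C9 and C5. I start there. The two molecules are `O[C:4](O)=[O:7]` and `C[CH:9]=[CH2:5]`. C4 and O7 are the carbonyl pair of the acid. C9 and C5 are the two alkene carbons of the other molecule, and C9 bears the methyl group.

I trace the changes one at a time. C5-C4 forms. C9-O7 forms. C9-C5 drops to a single bond. C4-O7 drops to a single bond. That leaves `C[CH:9]1[O:7][C:4](O)(O)[CH2:5]1`. As drawn, this product holds three carbons and one oxygen in its cycle, and C4 keeps both hydroxyl groups.

I commit to that picture and move on to the energy. How high is the climb from the two free molecules to this saddle point? I fix my convention before I quote anything: unless something else is named, an energy here is an electronic energy at B3LYP-D3(BJ)/def2-SVP in the gas phase, and a barrier is counted from the separated molecules. For the step at the level of its own geometry, the optimised structures yield a barrier of 57.0 kcal/mol in electronic energy above the separated molecules at B3LYP-D3(BJ)/def2-SVP in the gas phase.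

Now the open question. How far does this number differ when other levels are applied as single points on the same set of optimised structures, saddle point and minima alike? I take them one after another.

The next level in line is the first single point, and it gives a barrier of 59.9 kcal/mol in electronic energy above the separated molecules at M06-2X/def2-TZVP//B3LYP-D3(BJ)/def2-SVP in the gas phase. As for the shift, set against B3LYP-D3(BJ)/def2-SVP, M06-2X/def2-TZVP//B3LYP-D3(BJ)/def2-SVP raises the barrier, counted from the separated molecules, by 2.9 kcal/mol, both in electronic energy in the gas phase.

One level remains. The computed value there is a barrier of 58.2 kcal/mol in electronic energy above the separated molecules at ωB97M-V/def2-TZVP//B3LYP-D3(BJ)/def2-SVP in the gas phase. As for its shift, set against B3LYP-D3(BJ)/def2-SVP, ωB97M-V/def2-TZVP//B3LYP-D3(BJ)/def2-SVP raises the barrier, counted from the separated molecules, by 1.2 kcal/mol, both in electronic energy in the gas phase.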